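Which groups sit at the reacting atoms of `[Cl:4][C:5][Cl:6].C[C:9]#[C:7]C1OCCO1>>C[C:9]1=[C:7](C2OCCO2)[C@:5]1([Cl:4])[Cl:6]`? In `[Cl:4][C:5][Cl:6]`, dichlorocarbene, C5 carries two chlorine atoms, Cl4 and Cl6, and has no further partner. In the alkyne `C[C:9]#[C:7]C1OCCO1`, C9 carries a methyl group, and C7 carries a dioxolane ring, joined through the ring carbon that stands between the two oxygen atoms. That ring has five atoms: two oxygen and three carbon.

The step drawn here, read from left to right, is an addition of a singlet carbene to an alkyne (a cyclopropene forms).

Which bonds are new in the product `C[C:9]1=[C:7](C2OCCO2)[C:5]1([Cl:4])[Cl:6]`? C5-C9 forms and C5-C7 forms, so the carbene carbon is joined to both carbons of the alkyne. The new ring has three atoms, all of them carbon.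

Which bonds are gone? As drawn, no bond breaks outright: no atom leaves its partner. C9-C7 is a triple bond on the left of the arrow and a double bond on the right.

What sits at C5 on the product side? It has four neighbours: C7, C9, Cl4 and Cl6.

All energies are electronic energies in the gas phase; reaction energies are differences between the separate, relaxed molecules of the two sides; both levels are run on one set of geometries, from B3LYP-D3(BJ)/def2-SVP. At B3LYP-D3(BJ)/def2-SVP this step's reaction energy is -76.5 kcal/mol; at B3LYP-D3(BJ)/def2-TZVP it is -67.5 kcal/mol: the reaction energy shifts by +9.0 kcal/mol. Over 239 counted steps of this class, the shift has a median of +8.1 kcal/mol, eight of ten from +6.8 kcal/mol to +9.2 kcal/mol; this step, one of those counted, lies inside that span. Given a further step of the class, the estimate of the reaction energy at B3LYP-D3(BJ)/def2-TZVP is the value at B3LYP-D3(BJ)/def2-SVP plus 8.1 kcal/mol, give or take 1.3 kcal/mol, that span's farthest reach from its median; it is the shift's spread that the margin measures: how near either level comes to the true value is another matter. On this step: -76.5 kcal/mol plus 8.1 kcal/mol gives -68.4 kcal/mol; the calculation at B3LYP-D3(BJ)/def2-TZVP has -67.5 kcal/mol; the two values lie 0.9 kcal/mol apart, inside the margin.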